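In `COC(C[C@@:2](C)([CH3:1])[S@@:4](C)=[O:5])OC`, the carbon C2 carries the sulfur S4 directly, along with the methyl carbon C1, a second methyl group and a methylene group that leads on to a carbon bearing two methoxy groups. S4 bears O5 and a further methyl group, and H1 is one of the hydrogens on C1. S4 and C1 are both bonded to C2, so O5 and H1 belong to groups on the same atom.

The step as drawn is `COC(C[C@@:2](C)([CH3:1])[S@@:4](C)=[O:5])OC>>COC(C[C:2](C)=[CH2:1])OC.C[S:4][OH:5]`. Comparing the two sides, H1-C1 breaks, C2-S4 breaks and H1-O5 forms, while C1-C2 rises to a double bond and S4-O5 drops to a single bond. The two products are the alkene `[CH2:1]=[C:2](C)CC(OC)OC` and `C[S:4][OH:5]`, which holds S4, O5 and H1.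

The step drawn here, read from left to right, is a sulfoxide syn elimination.

How high is the saddle point of this step? From which minimum is that height counted, and how does it change from one level to another on the same geometries?

What follows is electronic energy at ωB97M-V/def2-TZVP on geometries from B3LYP-D3(BJ)/def2-SVP in the gas phase, with each barrier counted from the reactant at its lowest located minimum, wherever nothing else is named. For this step, the calculation arrives at a barrier that comes to 33.3 kcal/mol in electronic energy above the reactant at its lowest located minimum at ωB97M-V/def2-TZVP//B3LYP-D3(BJ)/def2-SVP in the gas phase.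

The starting point comes next. The end of the path offers a zero of its own, and from there the step has a barrier that comes to 33.7 kcal/mol in electronic energy above the minimum at the reactant end of the path at ωB97M-V/def2-TZVP//B3LYP-D3(BJ)/def2-SVP in the gas phase.

The remaining question concerns the level of theory, with the structures held fixed. Level after level on the same structures (the saddle point and the minima on both sides, from B3LYP-D3(BJ)/def2-SVP), the barrier in electronic energy above the reactant at its lowest located minimum in the gas phase reads 22.9 kcal/mol at B3LYP-D3(BJ)/def2-SVP, 28.6 kcal/mol at M06-2X/6-311+G(d,p), 32.1 kcal/mol at M06-2X/def2-TZVP, 25.0 kcal/mol at PBE0-D3(BJ)/def2-SVP and 33.3 kcal/mol at ωB97M-V/def2-TZVP.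

Each of these values can also be set against the level that supplied the geometries. Taking that reference, from B3LYP-D3(BJ)/def2-SVP to PBE0-D3(BJ)/def2-SVP//B3LYP-D3(BJ)/def2-SVP the barrier, counted from the reactant at its lowest located minimum, rises by 2.1 kcal/mol; both barriers are in electronic energy in the gas phase. The comparison continues with a further functional: from B3LYP-D3(BJ)/def2-SVP to M06-2X/6-311+G(d,p)//B3LYP-D3(BJ)/def2-SVP the barrier, counted from the reactant at its lowest located minimum, rises by 5.7 kcal/mol; both barriers are in electronic energy in the gas phase. With another basis set, from B3LYP-D3(BJ)/def2-SVP to M06-2X/def2-TZVP//B3LYP-D3(BJ)/def2-SVP the barrier, counted from the reactant at its lowest located minimum, rises by 9.2 kcal/mol; both barriers are in electronic energy in the gas phase.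

Where the step leads remains to be stated. The path ends with a reaction energy that comes to 10.6 kcal/mol in electronic energy between the minima at the two ends of the path at ωB97M-V/def2-TZVP//B3LYP-D3(BJ)/def2-SVP in the gas phase. Beside it stands a reaction energy that comes to 2.1 kcal/mol in electronic energy between the minima at the two ends of the path at B3LYP-D3(BJ)/def2-SVP in the gas phase.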